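A: The forecaster saw the structures, the bonds that change, the level and the medium, and it saw no number of the calculation. The step as drawn runs `CCC[C:10]1=[C:8](C)[O:2][C:4](=[O:3])[C:6]1=[O:5]>>CCC[C:10]([C:8](C)=[O:2])=[C:6]=[O:5].[C-:4]#[O+:3]`.

B: What kind of step is that?

A: The step drawn here, read from left to right, is a loss of carbon monoxide from a furan-2,3-dione to an alpha-oxoketene.

B: Walk me through the drawing, atom by atom.

A: The ring holds five atoms: O2, C4, C6, C10 and C8. C4 carries O3, C6 carries O5, C8 carries a methyl group and C10 carries a propyl chain. O2-C4 and C4-C6 break, and C4 leaves with O3 as carbon monoxide. On the ring fragment that stays, O2-C8 rises to a double bond, C6-C10 rises to a double bond, and C10-C8 drops to a single bond; on the fragment that leaves, C4-O3 rises to a triple bond.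

B: What did the forecaster make of the climb?

A: The forecaster reasoned that the stability of the departing carbon monoxide would lower the cost. The ketene product should also gain from the acetyl group, and the forecaster put its figure for the barrier on those grounds.

B: And the two breaking bonds?

A: The forecaster judged the bond between the two adjacent carbonyl carbons to be weak and expected it to be strongly stretched at the saddle point. The forecaster reasoned that the ring oxygen would keep donating into C4 until late, so O2-C4 should stay the less stretched of the two.

B: What look did that give the transition state?

A: The forecaster assumed that the two bonds would break out of step and that the ketene shape would be only partly developed. The forecaster concluded that the transition state would be central.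

B: Now the calculation. What kind of path is it?

A: The path runs in one stage, and the saddle point on it has a single imaginary frequency of 205i cm-1.

B: Take the bond to the ring oxygen.

A: The optimised reactant has O2-C4 measuring 1.38 Å at the reactant end of the path, and the saddle point has O2-C4 measuring 2.11 Å at the transition state. The forecast of 1.72 Å for O2-C4 is 0.39 Å shorter than the calculated value.

B: Then the bond between the carbonyl carbons.

A: Here the calculation has C4-C6 measuring 1.56 Å at the reactant end of the path, and the saddle point has C4-C6 measuring 2.13 Å at the transition state. The forecast of 2.10 Å for C4-C6 is 0.03 Å shorter than the calculated value and counts as a hit. The forecast that O2-C4 would stay the less stretched of the two does not hold: it has lengthened more than C4-C6.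

B: How much of each bond is gone at that point?

A: For this question, the bond orders are of Wiberg's kind, in the IAO basis and the charges are IAO charges, at B3LYP-D3(BJ)/def2-SVP. The bond order of C4-C6 at the transition state, 0.32, is larger than that of O2-C4, 0.23. Around the ring, the saddle point shows O2-C8 with a bond order of 1.62 at the transition state, C6-C10 with a bond order of 1.45 and C10-C8 with a bond order of 1.17. The leaving fragment has C4-O3 with a bond order of 2.40, and the other carbonyl group has C6-O5 with a bond order of 1.95.

B: And as progress along the path?

A: O2-C4 has made 78% of its change in bond order, and C4-C6 has made 64% of its change in bond order. The two breaking bonds have made 71% of their change in bond order on average. The structure has a synchronicity of 0.90 at the transition state. Along the path C4-C6 lags behind O2-C4. The blind forecast that the transition state would be central does not hold: this is a late transition state.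

B: What happens to the charge on the carbon that leaves?

A: Beside a charge of 0.47 e on C4 at the reactant end of the path stands a charge of 0.26 e on C4 at the transition state. On its neighbour the pair is a charge of 0.29 e on C6 at the reactant end of the path and a charge of 0.42 e on C6 at the transition state.

B: On to the energies.

A: For these, barriers are counted from the minimum at the reactant end of the path; unless something else is named they are given in electronic energy, in the gas phase, at ωB97M-V/def2-TZVP//B3LYP-D3(BJ)/def2-SVP. Across the step the calculation gives a 16.1 kcal/mol reaction energy in electronic energy between the minima at the two ends of the path at ωB97M-V/def2-TZVP//B3LYP-D3(BJ)/def2-SVP in the gas phase.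

B: What does a continuum around the molecule do?

A: Going from the gas phase to a conductor-like polarizable continuum model of toluene at B3LYP-D3(BJ)/def2-SVP, in electronic energy, raises the barrier, counted from the reactant at its lowest located minimum, by 1.7 kcal/mol. For the other medium, going from the gas phase to a conductor-like polarizable continuum model of acetonitrile at B3LYP-D3(BJ)/def2-SVP, in electronic energy, raises the barrier, counted from the reactant at its lowest located minimum, by 3.3 kcal/mol.

B: How high is the barrier itself across the functionals?

A: Keeping the structures of the saddle point and of the minima on both sides as B3LYP-D3(BJ)/def2-SVP gave them, the barrier in electronic energy above the minimum at the reactant end of the path in the gas phase is 32.1 kcal/mol at B3LYP-D3(BJ)/def2-SVP, 34.0 kcal/mol at M06-2X/6-31G(d), 39.1 kcal/mol at PBE0-D3(BJ)/def2-SVP, 36.1 kcal/mol at PBE0-D3(BJ)/def2-TZVP and 31.7 kcal/mol at ωB97M-V/def2-TZVP. The blind forecast of 33.0 kcal/mol for the barrier in electronic energy above the minimum at the reactant end of the path at ωB97M-V/def2-TZVP//B3LYP-D3(BJ)/def2-SVP in the gas phase lies 1.3 kcal/mol over the calculated value and counts as a hit.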